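Let us take stock of what the forecaster could see, and what it could not. It had the drawn structures, the list of bonds that change, the method and the medium. It had no energy, no length and no bond order from the calculation. You are in the same position for the next few minutes.

Here is the reaction: `C[C:1](C)([NH2:3])[C@H:2](N)[CH:8]=O>>C[C:1](C)=[CH:2]N.O=[CH:8][NH2:3]`. Read it slowly. In `C[C:1](C)([NH2:3])[C@H:2](N)[CH:8]=O` the carbon C1 carries two methyl groups and the amino nitrogen N3. Its neighbour C2 carries a second amino group and the aldehyde carbon C8. What has to happen? The N3-C8 bond forms. The C2-C8 bond breaks. The C1-N3 bond breaks. The C1-C2 bond rises to a double bond. Out come `C[C:1](C)=[CH:2]N` and `[NH2:3][CH:8]=O`. The reacting atoms C1, C2, C8 and N3 close a ring of four atoms at the transition state.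

How did the forecaster get from there to a barrier? The forecaster reasoned that a four-membered cyclic rearrangement would offer poor orbital overlap and should therefore be costly. It expected the two methyl groups on C1 to steady the positive character that should build there as N3 departs. It reasoned that the amino group on C2 could feed electron density into the developing double bond. The forecaster thought that the carbonyl carbon C8 should take up the incoming nitrogen readily, and that the stability of the amide product should pull the barrier down somewhat. Cleaving two sigma bonds in one gas-phase event should, in the forecaster's view, still demand a high price.

And the geometry? The forecaster expected both breaking bonds to be clearly stretched, with C2-C8 expected to be the longer of the two. The forecaster argued that bond making and bond breaking would be interleaved and that the product would be strongly stabilised, so it expected a transition state in the middle of the path.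

Now to the optimised structures, starting with lengths. Take the bond between C1 and its nitrogen. The calculation has C1-N3 measuring 1.47 Å at the reactant end of the path and C1-N3 measuring 2.09 Å at the transition state. On that distance, the forecast of 2.00 Å for C1-N3 came out 0.09 Å too short, which counts as a hit. Next, the bond to the aldehyde carbon. Here you find C2-C8 measuring 1.52 Å at the reactant end of the path and C2-C8 measuring 1.78 Å at the transition state. The forecast of 2.10 Å for C2-C8 came out 0.32 Å too long. The new bond completes the ring, with N3-C8 measuring 1.53 Å against N3-C8 measuring 1.36 Å at the product end of the path.

How far has each bond come? A word on definitions: the bond orders are of Wiberg's kind, in the IAO basis and the charges are IAO charges. In these terms N3-C8 has covered 67% of the way to its product bond order at the transition state, and C1-N3 has covered 65% of the way to its product bond order. For the remaining bond, C2-C8 has covered 36% of the way to its product bond order. Putting the three on one scale, on average the three forming and breaking bonds stand at 56% of their change in bond order. Where on the path does that put the saddle point? The blind forecast that the transition state would be central holds: the transition state is central.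

That leaves the height of the climb. One convention before it: unless something else is named, an energy here is an electronic energy at B3LYP-D3(BJ)/def2-SVP in the gas phase, and a barrier is counted from the minimum at the reactant end of the path. The reaction energy comes out as a reaction energy of -6.2 kcal/mol in electronic energy between the minima at the two ends of the path at B3LYP-D3(BJ)/def2-SVP in the gas phase. For the climb itself the computed path shows a 49.5 kcal/mol barrier in electronic energy above the minimum at the reactant end of the path at B3LYP-D3(BJ)/def2-SVP in the gas phase. As for the energy, the blind forecast of 54.0 kcal/mol for the barrier in electronic energy above the minimum at the reactant end of the path at B3LYP-D3(BJ)/def2-SVP in the gas phase came out 4.5 kcal/mol too high.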